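The question is what barrier each of the two ring closures between `O=C=C(F)F` and `C#CCc1ccccc1OC` shows, and how their transition states compare. Both paths start from the same two molecules and differ only in which carbon meets which. With labels, the ketene `O=[C:6]=[C:3](F)F` has the carbonyl carbon C6 and the carbon C3 with its two fluorines. The alkyne `COc1ccccc1C[C:4]#[CH:2]` has the terminal carbon C2, with its hydrogen, and the substituted carbon C4, which bears the methylene link to the methoxyphenyl ring.

Two bonds form on either path, and each carbon of the ketene takes one partner from the alkyne. On the unsubstituted carbon to carbonyl carbon path, `O=[C:6]=[C:3](F)F.COc1ccccc1C[C:4]#[CH:2]>>COc1ccccc1C[C:4]1=[CH:2][C:6](=O)[C:3]1(F)F`, the new bonds are C6-C2 and C3-C4. On the substituted carbon to carbonyl carbon path, `O=[C:6]=[C:3](F)F.COc1ccccc1C[C:4]#[CH:2]>>COc1ccccc1C[C:4]1=[CH:2][C:3](F)(F)[C:6]1=O`, the new bonds are C6-C4 and C3-C2. Each product is a four-membered ring with one carbonyl group, two fluorines on one ring carbon and a double bond in the ring. Every atom of both molecules ends up in the product, and the methoxy group and the methylene link stay as drawn. On both paths C3-C6 drops to a single bond, and the link between C2 and C4, drawn triple in the alkyne, is drawn double in the ring. The bond orders are of Wiberg's kind, in the IAO basis, at B3LYP-D3(BJ)/def2-SVP.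

That leaves several questions open. How far has each new bond come at each transition state? How high is each barrier? Which pairing of atoms has the lower one?

Follow the pairing of C6 with C2 and C3 with C4 up to the top of its path. The optimised structure has lengths of 2.83 Å for C3-C4 and 1.94 Å for C6-C2 at the transition state of the unsubstituted carbon to carbonyl carbon path. How far have these two bonds come in bond order? C3-C4 has made 7% of its change in bond order, and C6-C2 has made 35% of its change in bond order.

Now take the other pairing, C6 with C4 and C3 with C2. This path shows lengths of 2.72 Å for C3-C2 and 1.88 Å for C6-C4 at the transition state of the substituted carbon to carbonyl carbon path. And the bond orders of this pair? C3-C2 has made 11% of its change in bond order, and C6-C4 has made 38% of its change in bond order.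

Next come the heights of the two barriers. Unless something else is named, an energy here is an electronic energy at ωB97M-V/def2-TZVP on geometries from B3LYP-D3(BJ)/def2-SVP in the gas phase and a barrier is counted from the separated molecules. Which path has the lower barrier, and by how much? In the calculation, going from the substituted carbon to carbonyl carbon path to the unsubstituted carbon to carbonyl carbon path lowers the barrier in electronic energy above the separated molecules at ωB97M-V/def2-TZVP//B3LYP-D3(BJ)/def2-SVP in the gas phase by 1.7 kcal/mol, from 4.9 kcal/mol to 3.2 kcal/mol. The unsubstituted carbon to carbonyl carbon path is favoured over the substituted carbon to carbonyl carbon path, of the paths computed.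

How do the two transition states compare? Begin with the two distances inside each structure. C3-C4 at the transition state of the unsubstituted carbon to carbonyl carbon path, 2.83 Å, is longer than C6-C2, 1.94 Å, and C6-C4 at the transition state of the substituted carbon to carbonyl carbon path, 1.88 Å, is shorter than C3-C2, 2.72 Å. Which of the two new bonds has come further on each path? C6-C2 is further along than C3-C4 at the transition state of the unsubstituted carbon to carbonyl carbon path, and C6-C4 is further along than C3-C2 at the transition state of the substituted carbon to carbonyl carbon path. Where on its path does each transition state stand? The transition state is early in both paths. And how do the two products compare in energy? The reaction energy in electronic energy between the separate, relaxed molecules of the two sides at ωB97M-V/def2-TZVP//B3LYP-D3(BJ)/def2-SVP in the gas phase on the substituted carbon to carbonyl carbon path, -76.3 kcal/mol, and that on the unsubstituted carbon to carbonyl carbon path, -76.5 kcal/mol, are about the same. Last comes the pair of barriers from the geometry optimisation itself. The barrier in electronic energy above the separated molecules at B3LYP-D3(BJ)/def2-SVP in the gas phase on the unsubstituted carbon to carbonyl carbon path, -2.4 kcal/mol, is lower than that on the substituted carbon to carbonyl carbon path, -0.8 kcal/mol.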